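Which bonds are new and which are gone in the step `C[Si](C)(C)C/[C:3](=[N:5]\C)[O:4][C:2](C)=O>>C[Si](C)(C)C[C:3]([N:5](C)[C:2](C)=O)=[O:4]`, and what reaction energy does the calculation give for it?

A trimethylsilylmethyl group sits on C3, a methyl group sits on N5, and C2 is the carbonyl carbon of an acetyl group. The step drawn here, read from left to right, is a Mumm rearrangement.

The reactant `C/[N:5]=[C:3](\C[Si](C)(C)C)[O:4][C:2](C)=O` is an open chain: C3 has a double bond to N5 and a single bond to O4, and O4 bridges C3 and C2. On this side the acetyl group stands on oxygen, and N5 carries no carbonyl group. The product `C[C:2](=O)[N:5](C)[C:3](=[O:4])C[Si](C)(C)C` is an imide: N5 carries two carbonyl groups, that of C2 and that of C3, and O4 is a terminal oxygen with C3 as its one partner.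

The new bond on the product side is N5-C2, which joins the two ends of the chain C2, O4, C3, N5. The bond O4-C2 breaks, at the same carbon C2. Within the chain, C3-N5 drops to a single bond and C3-O4 rises to a double bond.

The class is one in which one molecule becomes another; geometries, harmonic frequencies and energies are all computed at B3LYP-D3(BJ)/def2-SVP in the gas phase; both reaction energies are differences between the reactant and the product, each at its lowest located minimum, product side less reactant side. The correction of this step is +1.1 kcal/mol: its reaction energy is -18.8 kcal/mol in electronic energy and -17.7 kcal/mol with zero-point energy. Zero-point energy is what vibrations hold even at absolute zero; no molecule is gained or lost here, so the correction reflects stiffer or softer vibrations, not more or fewer of them. Class aside, over 14,077 computed steps in which one molecule becomes another, none larger than 26 non-hydrogen atoms, 0.0 kcal/mol is the median correction, and from -0.9 kcal/mol to +1.8 kcal/mol lie four in five; where no class is known, nothing is added to the electronic reaction energy; keep a margin of 1.8 kcal/mol. Within the class, over 147 counted steps, the correction has its median at +0.9 kcal/mol; +0.4 kcal/mol to +1.1 kcal/mol holds four of five; this step's own correction lies at the upper end of that range. The finer rule puts the reaction energy with zero-point energy of a further step of the class at its electronic reaction energy plus 0.9 kcal/mol, margin 0.5 kcal/mol (how far that range reaches from its median); neither margin says how accurate a reaction energy is at this level: each measures the spread of the correction. Worked on this step, the rule by the count of molecules keeps -18.8 kcal/mol; computed: -17.7 kcal/mol; 1.1 kcal/mol apart, inside the count's margin of 1.8 kcal/mol. With the class's median instead, -18.8 kcal/mol plus 0.9 kcal/mol makes -17.9 kcal/mol, 0.2 kcal/mol away from the computed -17.7 kcal/mol, inside the class's margin of 0.5 kcal/mol; on this step the class's rule is the closer of the two.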